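Which groups sit on or next to the reacting atoms in `CO[C-:8]([CH:1]=[CH2:7])[N+:6](C)=[CH2:2]>>CO[C:8]1=[CH:1][CH2:7][CH2:2][N:6]1C`? Read the left side with me. C8 carries a formal negative charge, a methoxy group and a vinyl group made of C1 and C7, and it is bonded to N6. The step drawn here, read from left to right, is a 1,5-electrocyclisation of a C-vinyl azomethine ylide.

Now look at the nitrogen. N6 carries a formal positive charge, a methyl group, its single bond to C8 and a double bond to the methylene end C2. At the other end of the molecule, C7 is a methylene end too, double-bonded to C1, and C1 bears one hydrogen. So you can trace a chain of five atoms: C7, C1, C8, N6, C2. What has to happen to join its two ends? The new bond C2-C7 forms, and that closes the ring. What becomes of the double bonds you started with? N6-C2 drops to a single bond, C1-C7 drops to a single bond, and C8-C1 rises to a double bond. Does any bond break outright? None does. And the substituents? The methoxy group stays on C8 and the methyl group stays on N6, and neither has a bond that changes. What you hold at the end is a ring of five atoms, with C2 and C7 as its two neighbouring methylene carbons, C8 bearing the methoxy group on its new double bond to C1, and neither formal charge left.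

Both barriers are electronic energies in the gas phase, counted from the reactant at its lowest located minimum, on geometries from B3LYP-D3(BJ)/def2-SVP. This step's barrier reads 10.0 kcal/mol at B3LYP-D3(BJ)/def2-SVP and 8.8 kcal/mol at ωB97M-V/def2-TZVP, a move by -1.2 kcal/mol. The class's own record, 93 steps computed alike: a median move of -1.6 kcal/mol, eight of ten from -1.9 kcal/mol to -0.6 kcal/mol: this step lies inside that span. What to allow for on a next step of this class computed alike: 1.0 kcal/mol around the barrier at B3LYP-D3(BJ)/def2-SVP with the class's median added, as in eight of ten or more of these steps. For this step the sum is 8.4 kcal/mol and the barrier at ωB97M-V/def2-TZVP 8.8 kcal/mol: 0.4 kcal/mol apart, within the allowance; taken as it is, the barrier at B3LYP-D3(BJ)/def2-SVP misses that at ωB97M-V/def2-TZVP by 1.2 kcal/mol; this step is itself among the 93 steps counted.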